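To get from left to right in `CO[C:3]([O:9][C@@H:7](Cl)[CH:2]=[CH2:5])=[CH2:1]>>CO[C:3](=[O:9])[CH2:1][CH2:5]/[CH:2]=[CH:7]/Cl`, C1-C5 forms between two methylene ends. O9-C7 breaks between an oxygen and the carbon that carries the chlorine. As drawn, from left to right, this step is a Claisen-type [3,3]-sigmatropic rearrangement of an allyl vinyl or allyl aryl ether, sulfide or amine. The reactant `[CH2:5]=[CH:2][C@H:7](Cl)[O:9][C:3](=[CH2:1])OC` is an open chain. C3 carries a methoxy group, O9 and a double bond to the methylene end C1. O9 joins C3 to C7, the one stereocentre of the molecule. C7 bears a hydrogen, a chlorine and C2. C2 bears one hydrogen and a double bond to the other methylene end, C5. Read along the bonds, the six reacting atoms run C1, C3, O9, C7, C2, C5, with a double bond at each end of that chain. Besides hydrogen, the reacting atoms carry two substituents: the methoxy group on C3 and the chlorine on C7. At the saddle point the reacting atoms form a ring of six atoms, in the shape of a boat. Two further bonds rise to double bonds: C3-O9 and C7-C2. Two drop to single bonds: C1-C3 and C2-C5. In the product `CO[C:3](=[O:9])[CH2:1][CH2:5]/[CH:2]=[CH:7]/Cl`, C3 and O9 make up the carbonyl of a methyl ester, C1 and C5 are two methylene groups linking that carbonyl to the alkene, and C7 bears the chlorine and one hydrogen at the end of a double bond drawn trans. Geometries from B3LYP-D3(BJ)/def2-SVP; on them electronic energies in the gas phase, barriers from the reactant at its lowest located minimum. At B3LYP-D3(BJ)/def2-SVP this step's barrier is 24.4 kcal/mol, at B3LYP-D3(BJ)/def2-TZVP 23.2 kcal/mol: a move by -1.2 kcal/mol. In its class, 2,091 steps computed alike, the same change comes to -1.3 kcal/mol in the median and to between -2.2 kcal/mol and -0.1 kcal/mol in eight of ten: this step lies inside that span. What to allow for on a next step of this class computed alike: 1.2 kcal/mol around the barrier at B3LYP-D3(BJ)/def2-SVP with the class's median added, as in eight of ten or more of these steps. Tried on this step: 23.1 kcal/mol expected, 23.2 kcal/mol found at B3LYP-D3(BJ)/def2-TZVP: off by 0.1 kcal/mol, inside the allowance.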